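`[CH:9]#[N+:6][S-:8].[CH:1]#[CH:7]>>[cH:9]1[n:6][s:8][cH:7][cH:1]1`

`COc1ccc([C:9]#[N+:6][S-:8])cc1.[CH:1]#[CH:7]>>COc1ccc(-[c:9]2[n:6][s:8][cH:7][cH:1]2)cc1`

The pair shown is made of two reactions of a single class: from left to right as drawn, a 1,3-dipolar cycloaddition of a nitrile sulfide to an alkyne each time.

In the hydrogen member and the 4-methoxyphenyl member alike, the alkyne with carbons C1 and C7 stands on the left-hand side beside a nitrile sulfide, whose chain runs from C9 through N6 to S8. C9 and N6 are joined by a triple bond, N6 carries a formal positive charge and S8 a formal negative one. The right-hand side of each reaction is a single molecule, a five-membered ring of C9, N6, S8, C7 and C1, with no formal charges. This ring has two bonds that the left-hand side lacks: C9-C1 and S8-C7. No bond between labelled atoms is gone, and C9-N6 and C1-C7, triple bonds on the left-hand side, are ring bonds on the right-hand side. The one changed group stands on C9: a hydrogen atom in the hydrogen member, a 4-methoxyphenyl group in the 4-methoxyphenyl member. On each side it sits directly on C9, an atom whose bonds change. Within the 4-methoxyphenyl group, the methoxy group lies further off, on the benzene ring position opposite the carbon bonded to C9.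

The level B3LYP-D3(BJ)/def2-SVP and electronic energy are common to the four reaction energies; the structures of reactants and products were optimised once, in the gas phase, and both media use them; both reaction energies are defined alike: the difference between the separate, relaxed molecules of the two sides, with the left-hand side subtracted; which member has the lower, that is the more negative, reaction energy is said only for differences above 1.0 kcal/mol.

For the reaction energy in the gas phase the calculation returns -86.9 kcal/mol for the hydrogen member and -81.6 kcal/mol for the 4-methoxyphenyl member; the difference comes to 5.3 kcal/mol, and the lower value belongs to the hydrogen member.

The reaction energies in a conductor-like polarizable continuum model of toluene are -84.6 kcal/mol (the hydrogen member) and -79.4 kcal/mol (the 4-methoxyphenyl member); the hydrogen member's reaction energy is the lower of the two, by 5.2 kcal/mol.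

On paper, the 4-methoxyphenyl member's reaction forwards and the hydrogen member's backwards add up to an exchange, whose energy is the 4-methoxyphenyl member's reaction energy less the hydrogen member's.

Between the gas phase and the conductor-like model of toluene the shifts in reaction energy are +2.3 kcal/mol for the hydrogen member, +2.2 kcal/mol for the 4-methoxyphenyl member: the difference goes from +5.3 kcal/mol to +5.2 kcal/mol, a change of 0.1 kcal/mol.

In this class, where 363 pairs of 281 reactions are counted, 0.2 kcal/mol is the median size of a difference's change, 1.8 kcal/mol that of a reaction energy's shift; in eight pairs out of ten the change is 0.6 kcal/mol or less; of 186 pairs with a lower member in the gas phase, that member is still the lower in the conductor-like model of toluene in 176, the other one in none, and the call is too close in 10; this pair was itself counted.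

For one more pair from the class, estimate the difference in the conductor-like model of toluene by the one in the gas phase; eight times out of ten the two lie within 0.6 kcal/mol; in 176 of the 186 ranked pairs the lower member stays the same; single reaction energies are shifted at least twice as much, 1.8 kcal/mol against 0.2 kcal/mol in the median; the counts compare one setting with the other and give no verdict on the continuum model.

In this pair the difference changes by 0.1 kcal/mol, within the rule's 0.6 kcal/mol; the ranking is the same both times: the hydrogen member lies lower in the gas phase and in the conductor-like model of toluene.

How often such an estimate holds was counted on some computed cases of the class; for further cases it may hold less often.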